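Take this reaction, class, and read it with me: `[C@H]([C@H](c1ccccc1)c1ccc(cc1)F)(O)C[N:7](C)Cc1ccccc1.[CH3:8][Br:9]>>C[N+:7]([CH3:8])(C[C@H](O)[C@@H](c1ccc(cc1)F)c1ccccc1)Cc1ccccc1.[Br-:9]`. N7-C8 forms and C8-Br9 breaks. What do you see on each side? In the reactants N7 is a neutral nitrogen carrying three carbon groups, and C8 is the methyl carbon bonded to Br9. In the products N7 bears four carbon groups and a formal positive charge, and Br9 stands alone as bromide.

As drawn, the step is an SN2 attack on an alkyl halide by a tertiary amine.

So how high is the saddle point between these two sides? Which kind of energy do you quote, and from which zero do you count? Let us fix a convention: barriers start from the separate molecules, as gas-phase electronic energy, except where stated. A neural network potential named OrbMol v2 provided energies and geometries. On that footing the calculation gives the step a barrier of 20.6 kcal/mol in electronic energy above the separate molecules. The path was traced from a single initial conformer.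

What changes when you leave the bare electronic energy? The next kind to look at is free energy, with its soft vibrations treated after Grimme. That treatment places each vibration between a plain oscillator and a free rotor, and the softer the vibration, the closer it stands to the rotor. Now the shift: the barrier measured from the isolated molecules goes up by 12.9 kcal/mol when free energy (298 K and 1 atm, Grimme's treatment of low modes) is used instead of electronic energy. The step then carries a barrier of 33.5 kcal/mol in free energy above the isolated molecules.

Now the other question: where does the count begin? You have two zeros here, the substrate and the bromomethane apart, or the two partners joined in one assembly. How far apart do those zeros lie? Counting from the complex of the two partners instead of the isolated molecules puts 6.0 kcal/mol on the electronic barrier. The same saddle point then carries a barrier of 26.6 kcal/mol in electronic energy above the complex of both partners. Beside it stands a barrier of 28.1 kcal/mol in free energy above the partners' complex. The potential aims to copy ωB97M-V/def2-TZVPD.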